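The six-membered ring of `O=c1o[cH:4][c:2](C(F)(F)F)[cH:8][cH:7]1` is a pyranone: the ring oxygen is bonded to C4 on one side and to the carbonyl carbon on the other, and the carbonyl carbon is bonded to C7. C4, C7 and C8 each carry one hydrogen, while C2, which stands between C4 and C8, carries the trifluoromethyl group. The alkyne `c1coc([C:6]#[CH:5])c1` has a furan ring on C6 and a hydrogen on the terminal carbon C5. The reaction as drawn is `O=c1o[cH:4][c:2](C(F)(F)F)[cH:8][cH:7]1.c1coc([C:6]#[CH:5])c1>>O=C1O[C@H:4]2[C:2](C(F)(F)F)=[CH:8][C@@H:7]1[CH:5]=[C:6]2c1ccco1`. Written with localised bonds, the pyranone has double bonds at C2-C4 and C7-C8, joined by the single bond C8-C2, so C4 and C7 are the two ends of a diene. The alkyne brings its triple bond C5-C6 to those two ends. The drawn product shows which end meets which: C7-C5 forms beside the carbonyl carbon, and C4-C6 forms beside the ring oxygen. These two new carbon-carbon bonds close a six-membered carbocycle made up of C4, C2, C8, C7, C5 and C6. The carbonyl carbon and the ring oxygen remain as a bridge that links C4 and C7. In the product, C4 holds a hydrogen, the ring oxygen, C2 and C6, and C7 holds a hydrogen, the carbonyl carbon, C8 and C5. The double bonds of the carbocycle are C8-C2, with the trifluoromethyl group on C2, and C5-C6, with the furan ring on C6. Both of these substituted carbons are bonded to C4. How high is the barrier of this step?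

Energies are electronic, at B3LYP-D3(BJ)/def2-SVP; the barrier is counted from the complex of the two partners; each number in a solvent rests on single points at the gas-phase geometries and is set against the gas phase; 0.5 kcal/mol or less counts as about the same. The calculation finds for this cycloaddition a barrier of 25.1 kcal/mol in the gas phase. Acetonitrile lowers the barrier by 0.3 kcal/mol in the conductor-like model and leaves it unchanged to the tenth of a kcal/mol in SMD: both count as about the same as in the gas phase. Toluene lowers the barrier by 0.1 kcal/mol in the conductor-like model and leaves it unchanged to the tenth of a kcal/mol in SMD: both count as about the same as in the gas phase. Between the two solvents in the conductor-like model the barrier differs by 0.2 kcal/mol, which counts as about the same. Charges are IAO charges. The labelled atoms are the ring carbons C4, C2, C8 and C7 of the pyranone and the alkyne carbons C5 and C6; at them C7-C5 and C4-C6 form, C8-C2 rises to a double bond, C7-C8 and C2-C4 drop to single bonds, and C5-C6 goes from a triple to a double bond. At the transition state the labelled atoms bear about as much charge, signs aside, as at the reactant end of the path. Of every 100 steps computed alike whose labelled atoms bear about as much charge, signs aside, at the transition state, acetonitrile in the conductor-like model lowers the barrier in 51, leaves it about the same in 33 and raises it in 16: this step is one of the 33 with about the same barrier; in SMD acetonitrile leaves this step's barrier about the same.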